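Let us start with what stays the same. Both reactions use the same unsaturated ring, `O=C1OC[CH:9]=[CH:5]1`, and both join it to an azide. Here is the drawing for one of them: `Clc1cccc([N:8]=[N+:7]=[N-:6])c1.O=C1OC[CH:9]=[CH:5]1>>O=C1OC[C@@H:9]2[N:6]=[N:7][N:8](c3cccc(Cl)c3)[C@H:5]12`. Two bonds form, N8-C5 and N6-C9. C5 is the alkene carbon attached to the carbonyl carbon, and C9 is the alkene carbon attached to the ring methylene. C5-C9 drops to a single bond, and so does N8-N7.

Now the one change. We write `[N-:6]=[N+:7]=[N:8]c1cccc(Cl)c1` with a 3-chlorophenyl group on N8, then `CS(=O)(=O)[N:8]=[N+:7]=[N-:6]` with a methylsulfonyl group on N8. The group stands directly on an atom that gains a bond. N6 sits at the other end of the azide. What does the swap do to the barrier? And what do we find at each transition state, at N8 and at N6?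

Now the energies. Unless something else is named, an energy here is an electronic energy at ωB97M-V/def2-TZVP on geometries from B3LYP-D3(BJ)/def2-SVP in the gas phase and a barrier is counted from the separated molecules. For our two azides, going from the methylsulfonyl member to the 3-chlorophenyl member lowers the barrier in electronic energy above the separated molecules at ωB97M-V/def2-TZVP//B3LYP-D3(BJ)/def2-SVP in the gas phase by 1.7 kcal/mol, from 21.2 kcal/mol to 19.5 kcal/mol.

Next we look at each transition state, where the reacting atoms form a ring of five atoms. Charges are IAO charges and bond orders are Wiberg bond orders in the IAO basis, at B3LYP-D3(BJ)/def2-SVP. In the calculation, the transition state is early in both members.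

The group sits on N8. The next bond to ask about is N8-C5, with N6-C9 beside it. In the optimised structure, N8-C5 at the transition state of the 3-chlorophenyl member, 2.10 Å, is longer than N6-C9, 2.06 Å. Turning to the other azide, N8-C5 at the transition state of the methylsulfonyl member, 2.09 Å, and N6-C9, 2.07 Å, are about the same. Side by side, the two members are about the same in the N8-C5 distance, the N6-C9 distance, the charge on C5 and the charge on C9, all at the transition state.

What about the nitrogen that carries the group? The charge on N8 at the transition state of the 3-chlorophenyl member, -0.14 e, is more positive than that at the transition state of the methylsulfonyl member, -0.43 e. And at the other end of the azide? The charge on N6 at the transition state of the 3-chlorophenyl member, -0.16 e, is more negative than that at the transition state of the methylsulfonyl member, -0.13 e.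

Where does the step end? The reaction energy in electronic energy between the separate, relaxed molecules of the two sides at ωB97M-V/def2-TZVP//B3LYP-D3(BJ)/def2-SVP in the gas phase for the 3-chlorophenyl member, -25.6 kcal/mol, is lower than that for the methylsulfonyl member, -23.9 kcal/mol.

Last, for us to set beside the barriers above, the barrier in electronic energy above the separated molecules at B3LYP-D3(BJ)/def2-SVP in the gas phase for the methylsulfonyl member, 12.4 kcal/mol, and that for the 3-chlorophenyl member, 12.3 kcal/mol, are about the same.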